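Bonds to make and double bonds to lose, by atom label, straight from the drawing: `O=[C:9]=[CH2:7].CO[C:8](OC)=[CH2:4]>>CO[C:8]1(OC)[C:9](=O)[CH2:7][CH2:4]1`. The step drawn here, read from left to right, is a [2+2] cycloaddition of a ketene with an alkene to a cyclobutanone. Notes for later, partner by partner. The ketene has hydrogens at one end only: C7 is its methylene end, with two hydrogens. C9 stands between C7 and the oxygen and is double-bonded to both. In the alkene, C8 carries two methoxy groups and C4 is a methylene end with two hydrogens, and C8 and C4 are joined by the double bond. Handy way to sort the four reacting carbons: C9 and C8 have no hydrogen on them, while C7 and C4 have two each. Nothing in the drawing has a formal charge, on either side of the arrow.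

Two bonds form, both carbon-carbon, and each joins one molecule to the other. C7-C4 links the two methylene ends. C9-C8 links the ketene carbon that holds the oxygen to the carbon that holds the methoxy groups. Mind the pairing: C7 gets no new bond to C8, and C9 gets none to C4. No bond breaks outright. C7-C9 drops to a single bond, and C8-C4 drops to a single bond. The oxygen stays double-bonded to C9 and both methoxy groups stay on C8. Two molecules go in, one comes out, and no atom leaves.

New in the product is a four-membered carbon ring, running C8, C9, C7, C4 and back to C8. C9 is now a ring ketone carbon, C8 a ring carbon with two methoxy groups, and C7 and C4 are ring methylenes.

In this class two molecules meet at the saddle point; level, geometries and harmonic frequencies: B3LYP-D3(BJ)/def2-SVP; ideal gases, 298.15 K, 1 atm each; barriers count from the separated molecules. A Gibbs free energy of activation adds to the electronic barrier the changes in zero-point energy, thermal enthalpy and, times minus the temperature, entropy. This reaction's barrier: 32.7 kcal/mol in electronic energy, 47.8 kcal/mol in free energy; the correction is +15.1 kcal/mol. The entropy term alone comes to +14.1 kcal/mol: at the saddle point two molecules move as one unit, and free motion has turned into vibration. Over 86 counted reactions of the class: a median of +14.1 kcal/mol, +12.9 kcal/mol to +14.9 kcal/mol for four in five; here it lies over that range. Adding 14.1 kcal/mol to the electronic barrier of each of these reactions gave the one in free energy to within 1.2 kcal/mol in at least four cases in five: the margin to keep. Here: 32.7 kcal/mol plus 14.1 kcal/mol makes 46.8 kcal/mol, against 47.8 kcal/mol computed: 1.0 kcal/mol apart, inside the margin; the margin is the longer of that range's two sides from the median, so a reaction beyond the end nearer the median can still lie inside it.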